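`Fc1cc(F)cc(-c2cn[c:8]([N:9]=[N+:7]=[N-:1])[n:3]c2)c1`

An azide chain sits on C8 of a pyrimidine ring, and the ring nitrogen N3 stands directly next to it: `Fc1cc(F)cc(-c2cn[c:8]([N:9]=[N+:7]=[N-:1])[n:3]c2)c1>>Fc1cc(F)cc(-c2cn[c:8]3[n:9][n:7][n:1][n:3]3c2)c1`. What do you see around C8? It has three neighbours: N3, a second ring nitrogen, and N9, the chain atom bonded to the ring. Follow the chain outward and you pass N9, then the central N7 with its formal plus charge, then the terminal N1 with its formal minus charge. Where is the other substituent? A difluorophenyl group hangs on the ring carbon opposite C8, its two fluorines meta to the link between the rings, and none of its atoms carries a label.

Now set the two sides against each other. What is new on the right? N1 is bonded to N3, and that one new bond closes a ring of five atoms: C8, N9, N7, N1 and N3. This ring shares the atoms C8 and N3 with the six-membered ring, so you are looking at a tetrazole fused to a pyrimidine. On the left N3 has two bonded neighbours; on the right it has three, with N1 as the new one. N1 goes from one bonded neighbour to two. Does any atom leave? No: both sides hold the same atoms, so this is an isomerisation within one molecule, and the formal charges of the chain are gone on the right. Which ring nitrogen closes? The ring carries the same groups on either side of C8, so closure at the unlabelled nitrogen gives the same product.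

What does it cost to reach the saddle point between these two structures? Energies are electronic, at B3LYP-D3(BJ)/def2-SVP; the barrier is counted from the minimum at the reactant end of the path; each number in a solvent rests on single points at the gas-phase geometries and is set against the gas phase; 0.5 kcal/mol or less counts as about the same. The calculation finds a barrier of 25.1 kcal/mol in the gas phase. This step joins the open chain on C8 to the closed ring on C8. The conductor-like model lowers the barrier by 2.1 kcal/mol in acetonitrile and lowers it by 1.0 kcal/mol in toluene. Remember that N1 and N3 are the two atoms joined in this step. SMD lowers the barrier by 3.1 kcal/mol in acetonitrile and lowers it by 1.7 kcal/mol in toluene. The two continuum models part most for acetonitrile: SMD gives a barrier 1.0 kcal/mol lower than the conductor-like model. The charges are IAO charges. The labelled atoms are C8 and N3 of the pyrimidine ring and N9, N7 and N1 of the azide chain; at them N3-N1 forms, C8-N9 gains double-bond character, N9-N7 loses double-bond character, and N7-N1 changes as well. The labelled atoms bear 0.38 e less charge, whatever its sign, at the transition state than at the reactant end of the path. Take 100 steps computed alike whose labelled atoms bear over 0.10 e less charge, signs aside, at the transition state: acetonitrile in the conductor-like model lowers the barrier in 30 of them, leaves it about the same in 35 and raises it in 35; this step is among the 30 with the lower barrier; in SMD acetonitrile lowers this step's barrier.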